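In `C[c:1]1[n:4][c:9](N)[c:6](N)[nH:8]1>>[H]/[N:8]=[C:6](\N)[C:9]1(N)[N:4]=[C:1]1C` one bond has to be made, C9-C1, and one has to be broken, N8-C1. The steps of its class are taken from two public data sets and computed anew: those in which the same pattern of bonds between the same elements forms, breaks and changes in order. The reactant is an imidazole, a five-membered ring that runs from C1 through N4, C9, C6 and N8 back to C1. C1 stands between the two ring nitrogens and carries a methyl group. N8 carries the one hydrogen on the ring nitrogens, and N4 carries none. C9 and C6 are the two neighbouring ring carbons, and each carries an amino group. Nothing enters and nothing leaves: reactant and product are isomers. C1 and C9 are not bonded in the reactant; they are linked through N4 on one side and through C6 and N8 on the other. C9-C1 forms across the ring. N8-C1 breaks, and the five-membered ring opens at that point. The four other ring bonds stay as connections and change their order, so each of the five ring atoms has a part in the step. C1-N4 rises to a double bond. C9-N4 drops to a single bond. C6-C9 drops to a single bond. N8-C6 rises to a double bond. The methyl group stays on C1, the amino groups stay on C9 and C6, and the hydrogen stays on N8. New in the product is a three-membered ring of C9, N4 and C1, an azirine. C9 now bears an amidine chain beside its amino group, with C6 as the chain's carbon and N8 as its imine nitrogen, and has four single bonds. The geometries come from B3LYP-D3(BJ)/def2-SVP; the barriers, electronic energies in the gas phase, count from the minimum at the reactant end of the path. 89.7 kcal/mol at M06-2X/def2-TZVP, 88.9 kcal/mol at ωB97M-V/def2-TZVP: this step's barrier moves by -0.8 kcal/mol between the two. In its class, 52 steps computed alike, the same change comes to -1.0 kcal/mol in the median and to between -1.5 kcal/mol and -0.6 kcal/mol in eight of ten: this step lies inside that span. What to allow for on a next step of this class computed alike: 0.5 kcal/mol around the barrier at M06-2X/def2-TZVP with the class's median added, as in eight of ten or more of these steps. For this step too the sum came within the allowance: 88.7 kcal/mol, 0.2 kcal/mol from its barrier at ωB97M-V/def2-TZVP; with nothing added the two barriers lie 0.8 kcal/mol apart; this step is itself among the 52 steps counted.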